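On the board we have `CC[C:2](=[O:9])[CH:1]=[C:6]=[O:8].C1C[C:10](=[O:4])C1>>CC[C:2]1=[CH:1][C:6](=[O:8])[O:4][C:10]2(CCC2)[O:9]1`. C2 carries the ethyl group and O9, C1 bears one hydrogen, and C6 is the ketene carbon with O8 on it. The partner is a ketone in a four-membered ring. Its carbonyl carbon is C10, and O4 is bonded to it.

As drawn, from left to right, this step is a [4+2] cycloaddition of an alpha-oxoketene with a carbonyl compound to a 1,3-dioxin-4-one.

Tracing the drawing, we see that O9-C10 forms, and C6-O4 forms. C10-O4 drops to a single bond, O9-C2 drops to a single bond, C1-C6 drops to a single bond, and C2-C1 rises to a double bond. The product has a six-membered ring, and the four-membered ring stays on as its spiro partner.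

What should the climb cost? From the structures one would expect C6 to be strongly electrophilic. The forecaster reasoned that a ketone would be a less electrophilic partner than an aldehyde. It thought that this would normally slow the step. The forecaster argued that the four-membered ring would partly compensate, since a tetrahedral spiro center at C10 would be easier on that ring than a trigonal carbon. It reasoned that the ketene would give up only a weak cumulated bond.

For the overall energy, the step should be clearly downhill on the electronic surface. The forecaster reasoned that two carbon-oxygen sigma bonds would replace two carbon-oxygen pi bonds. It expected the conjugated ester-like ring to add to the gain. It also expected the ring left in the product to limit that gain.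

Now we turn to the calculation. The level is ωB97M-V/def2-TZVP//B3LYP-D3(BJ)/def2-SVP in the gas phase and the energies are given in electronic energy, unless something else is named; a barrier is counted from the separated molecules. At the saddle point we find a barrier in electronic energy above the separated molecules at ωB97M-V/def2-TZVP//B3LYP-D3(BJ)/def2-SVP in the gas phase that comes to 2.9 kcal/mol. The blind forecast of 16.0 kcal/mol for the barrier in electronic energy above the separated molecules at ωB97M-V/def2-TZVP//B3LYP-D3(BJ)/def2-SVP in the gas phase was 13.1 kcal/mol too high.

Let us walk through the kinds of energy. Zero-point energy is the vibrational energy a molecule keeps even in its lowest vibrational state. Once it is counted, we have a barrier in electronic energy with zero-point energy above the separated molecules at ωB97M-V/def2-TZVP//B3LYP-D3(BJ)/def2-SVP in the gas phase that comes to 5.1 kcal/mol. Enthalpy comes next, with a barrier in enthalpy above the separated molecules at ωB97M-V/def2-TZVP//B3LYP-D3(BJ)/def2-SVP in the gas phase that comes to 4.2 kcal/mol. For free energy we write down a barrier in free energy (harmonic, 1 atm) above the separated molecules at ωB97M-V/def2-TZVP//B3LYP-D3(BJ)/def2-SVP in the gas phase that comes to 18.6 kcal/mol. The treatment of low modes brings us to a barrier in free energy (low modes after Grimme, 1 atm) above the separated molecules at ωB97M-V/def2-TZVP//B3LYP-D3(BJ)/def2-SVP in the gas phase that comes to 18.6 kcal/mol. The standard state comes last, and the harmonic treatment has a barrier in free energy (harmonic, 1 M) above the separated molecules at ωB97M-V/def2-TZVP//B3LYP-D3(BJ)/def2-SVP in the gas phase that comes to 16.7 kcal/mol. Beside it we put a barrier in free energy (low modes after Grimme, 1 M) above the separated molecules at ωB97M-V/def2-TZVP//B3LYP-D3(BJ)/def2-SVP in the gas phase that comes to 16.7 kcal/mol.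

Now, where does the step lead? We note a -21.0 kcal/mol reaction energy in electronic energy between the minima at the two ends of the path at B3LYP-D3(BJ)/def2-SVP in the gas phase. The path also has a -22.2 kcal/mol reaction energy in electronic energy between the minima at the two ends of the path at ωB97M-V/def2-TZVP//B3LYP-D3(BJ)/def2-SVP in the gas phase. The calculation finds a -29.3 kcal/mol reaction energy in electronic energy between the separate, relaxed molecules of the two sides at ωB97M-V/def2-TZVP//B3LYP-D3(BJ)/def2-SVP in the gas phase. The blind forecast of -24.0 kcal/mol for the reaction energy in electronic energy between the separate, relaxed molecules of the two sides at ωB97M-V/def2-TZVP//B3LYP-D3(BJ)/def2-SVP in the gas phase was 5.3 kcal/mol too high.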